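How far along its path does the saddle point of the step below lie, and where does that place the step among others of its class? At the reactant end of the path, before any bond has started to change, the structures are those on the left of this scheme: `[CH2:5]=[O+:9][O-:3].CC(C)/[CH:7]=[CH:6]/[N+](=O)[O-]>>CC(C)[C@@H:7]1[CH2:5][O:9][O:3][C@H:6]1[N+](=O)[O-]`. As drawn, from left to right, this step is a 1,3-dipolar cycloaddition of a carbonyl oxide to an alkene.

The left side holds two molecules. The carbonyl oxide is a chain of three heavy atoms: C5, a methylene end with two hydrogens and no other group; O9, the central oxygen, double-bonded to C5 and carrying the formal positive charge; and O3, the terminal oxygen, singly bonded to O9 and carrying the formal negative charge. The alkene has a double bond between C7 and C6, with one hydrogen on each of these carbons. C7 bears an isopropyl group. C6 bears a nitro group, whose nitrogen is bonded directly to C6. As drawn, the isopropyl and nitro groups stand trans across the double bond.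

Two bonds must form between the molecules. C5-C7 forms, joining the methylene carbon to the carbon with the isopropyl group. O3-C6 forms, joining the terminal oxygen to the carbon with the nitro group. C5-O9 drops to a single bond, and C7-C6 drops to a single bond. The oxygen-oxygen bond is drawn single on both sides, and no atom leaves either molecule. The formal charges on O9 and O3 are gone in the product, while the nitro group keeps its own pair of charges as drawn.

The product has a ring of five atoms, read round as C7, C5, O9, O3 and C6. C5 is now a ring methylene between C7 and O9. C6 carries O3 and the nitro group, and its neighbour C7 carries the isopropyl group, which puts the two groups on adjacent ring carbons. Both C6 and C7 are stereocentres as drawn. The transition state on this path has the exo shape.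

A bond's progress is the share made of its change in Wiberg bond order from end to end of the path; the energies, electronic, in the gas phase, at B3LYP-D3(BJ)/def2-SVP, count from the complex of the two partners. The step has a barrier of 2.0 kcal/mol and a reaction energy of -56.3 kcal/mol. At the saddle point C5-C7 measures 2.33 Å (bond order 0.25) and O3-C6 measures 2.32 Å (bond order 0.20). At the saddle point the two forming bonds have come 19% of their way on the mean; its class, 66 steps computed alike, has a median of 21%, with eight of ten from 17% to 27%: this step lies inside that span. Of these steps the half with a reaction energy of -52.5 kcal/mol or under has its saddle points at a median of 20%, the other half at 25%: in this class the bonds have come less far at the saddle points of the more downhill steps; this step is of the more downhill half. Beside two other classes computed alike, from the most downhill on, each with its median reaction energy and the median of how far the bonds have come at its saddle points: this step's own class, 66 steps: -52.5 kcal/mol, 21%; 2,132 steps of the kind a Claisen-type [3,3]-sigmatropic rearrangement of an allyl vinyl or allyl aryl ether, sulfide or amine: -16.3 kcal/mol, 44%; 73 steps of the kind a selenoxide syn elimination: -6.7 kcal/mol, 46%. Eight of ten or more of the steps of this step's class keep within 6 points of its median; allow for as much on a next step of the class; less far the more downhill that next step is.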